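`COc1ccc(/C=[CH:6]/[C:4]([NH:1][c:7]2nnc(-c3ccccc3)[nH:5]2)=[O:3])cc1`

The part that moves is C4-N1, the bond you asked about, which joins the carbonyl carbon to N1, and N1 carries H1 and the triazole ring through C7.

`COc1ccc(/C=[CH:6]/[C:4]([NH:1][c:7]2nnc(-c3ccccc3)[nH:5]2)=[O:3])cc1`

On one end of this bond sit O3 and the vinyl carbon C6; on the other sit H1 and C7, with H5 on the ring nitrogen beside C7. What happens here is a turn around the bond from carbon to nitrogen of an N-aryl amide. At the outset C7 stands on the side of O3, and at the finish H1 does. Behind geometries and energies stands the neural network potential OrbMol v2.

Working from the drawing, the type of step and a note on the start, with no number in hand, the forecaster judged C4-N1 a weakened amide bond, as N1 shared its electrons with the electron-poor triazole ring and the styryl side, pushed by the methoxy group, fed the carbonyl. Those two effects, the forecaster reasoned, took the intrinsic cost of turning below that of a simple amide. The forecaster then pictured the ring lying flat at the start, with H5 pointing at O3 in a strong gas-phase hydrogen bond that deepened the start minimum and polarised the amide further. Rotation was thought to break that contact early and to lose the amide sharing as well, which pushed the barrier back up. At the saddle point N1 was pictured going pyramidal, its lone pair turned away from the carbonyl and partly shared with the ring. At the end, with H1 facing O3 and the triazole beside C6, the forecaster counted some crowding and only weak contacts from the vinyl hydrogen to a ring nitrogen in place of the lost hydrogen bond, and put the end well above the start. The axis, it was judged, stretched toward a nearly pure single bond at the saddle point.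

OrbMol v2 imitates ωB97M-V with def2-TZVPD. Now follow the bond itself. C4-N1 is 1.37 Å at the outset, 1.46 Å at the top and 1.39 Å at the finish. On the axis at the transition state the forecaster said 1.44 Å, which is 0.02 Å too short. Two angles track the turn. The dihedral angle O3-C4-N1-C7 moves from about 0° at the outset to -60° at the top and to about -170° at the finish. The torsion O3-C4-N1-H1 is about 170° at the outset, 65° at the top and about 10° at the finish. At the top C7 and H1 straddle the carbonyl plane and lean toward O3. At the top the angle sum at N1 comes to about 335°; it is 360° at the outset and 360° at the finish. Only one of the two paths over the top was calculated. Look next at the carbonyl side. At the top C4-O3 measures 1.20 Å; it is 1.22 Å at the outset and 1.21 Å at the finish, and C4-C6 goes from 1.48 Å through 1.46 Å at the top to 1.48 Å. C6-C4 turns as well on the way, and the group joined through N1-C7 turns as well. Watch the ring hydrogen too. At the top H5···O3 measures 3.3 Å; it is 2.1 Å at the outset and 4.1 Å at the finish.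

Now for the cost. The measure is gas-phase electronic energy, from the first minimum, save where noted. The climb takes a barrier of 17.2 kcal/mol in electronic energy and a barrier of 17.2 kcal/mol in free energy (298 K, one atmosphere, low modes after Grimme). One starting conformer stands behind the barrier. The guess for the barrier in electronic energy, 19.0 kcal/mol, turned out 1.8 kcal/mol too high. The second minimum sits 7.3 kcal/mol above the first in electronic energy, and in free energy at 298 K the end lies at 7.0 kcal/mol against the start. The calculation also gives a return barrier of 9.9 kcal/mol in electronic energy. The guess of 8.5 kcal/mol for end minus start in electronic energy came out 1.2 kcal/mol too high.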